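A methoxy group sits on a reacting carbon in each partner of the reaction as drawn: `CO[c:3]1[cH:5][cH:7][cH:6]c(=O)[o:9]1.CO[C:10]#[C:2]C>>CO[C@:3]12[CH:5]=[CH:7][C@H:6](C(=O)[O:9]1)[C:2](C)=[C:10]2OC`. As drawn, from left to right, this step is a Diels-Alder reaction of a 2-pyrone with an alkyne. The pyrone ring runs from O9 through C3, C5, C7 and C6 to the carbonyl carbon, which closes back on O9. C3 carries the methoxy group and is also bonded to O9, so this reacting carbon bears two oxygens and no hydrogen. C5, C7 and C6 each carry one hydrogen, and C6 is bonded to the carbonyl carbon. The two ends of the alkyne differ: C10 bears a methoxy group and C2 a methyl group.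

Two bonds form. C6-C2 joins the hydrogen-bearing end of the four-carbon stretch of the pyrone to the methyl-bearing alkyne carbon. C3-C10 joins the methoxy-bearing end of that stretch to the methoxy-bearing alkyne carbon, which places the two methoxy groups on neighbouring carbons. Inside the former ring, C7-C5 rises to a double bond, C6-C7 drops to a single bond, and C5-C3 drops to a single bond. C2-C10, a triple bond in the alkyne, is a double bond in the product. The product is a bridged bicycle with C3 and C6 as bridgeheads, linked by three bridges of two atoms each: C5 and C7, C10 and C2, and O9 with the carbonyl carbon. C3 keeps its methoxy group and C6 its hydrogen.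

The geometries come from B3LYP-D3(BJ)/def2-SVP; the barriers, electronic energies in the gas phase, count from the separated molecules. From B3LYP-D3(BJ)/def2-SVP to B3LYP-D3(BJ)/def2-TZVP this step's barrier goes from 19.7 kcal/mol to 23.5 kcal/mol: by +3.8 kcal/mol. The 163 steps of its class computed alike show +3.7 kcal/mol in the median for that change, eight of ten between +2.9 kcal/mol and +4.6 kcal/mol: this step lies inside that span. What to allow for on a next step of this class computed alike: 0.9 kcal/mol around the barrier at B3LYP-D3(BJ)/def2-SVP with the class's median added, as in eight of ten or more of these steps. On this step itself 19.7 kcal/mol with the median added gives 23.4 kcal/mol, 0.1 kcal/mol from the 23.5 kcal/mol at B3LYP-D3(BJ)/def2-TZVP: within that allowance; without the median added the miss is 3.8 kcal/mol; this step is one of the 163 steps counted.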